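`O=c1o[c:10](C(F)(F)F)[cH:9][cH:8][cH:6]1.CO[C:5]#[CH:2]>>CO[C:5]1=[CH:2][C@@:10]2(C(F)(F)F)OC(=O)[C@@H:6]1[CH:8]=[CH:9]2`

`CO[c:10]1[cH:9][cH:8][cH:6]c(=O)[o:4]1.CO[C:5]#[CH:2]>>CO[C@@:10]12[CH:9]=[CH:8][C@@H:6](C(=O)[O:4]1)[C:5](OC)=[CH:2]2`

One class holds both reactions shown: taken from left to right as drawn, either one is a Diels-Alder reaction of a 2-pyrone with an alkyne.

One change separates the two structures: the trifluoromethyl member has a trifluoromethyl group on C10, and the methoxy member has a methoxy group there. Left-hand side, each member: a six-membered pyrone ring, running ring oxygen, carbonyl carbon, C6, C8, C9, C10, plus a terminal alkyne with hydrogen on C2 and a methoxy group on C5. Right-hand side, each member: one bicyclic molecule with C10 and C6 as bridgeheads. Three two-atom bridges link them: C2 and C5, C9 and C8, and the ring oxygen with the carbonyl carbon.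

The bond changes are the same in both members. Two bonds are new on the right, C6-C5 and C10-C2. With the pyrone drawn with alternating bonds, C9-C10 and C6-C8 drop to single bonds and C8-C9 rises to a double bond. The triple bond C5-C2 is a double bond on the right. No link between two atoms is gone entirely.

The changed group stands directly on C10, an atom whose bonds change. On the left, C10 is a ring carbon double-bonded to C9. On the right, it is a bridgehead carrying the new bond to C2, with the group still attached. C6, the other bridgehead, stands opposite C10 across the ring.

The same structures, those optimised at B3LYP-D3(BJ)/def2-SVP, are used at both levels; a difference of 1.0 kcal/mol or less is too close to call; above that, the lower reaction energy is the more negative or less positive one; only the level changes; the reaction energies stay electronic and in the gas phase; a reaction energy is, for both members, the difference between the separate, relaxed molecules of the two sides, left-hand side subtracted from right-hand side.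

At B3LYP-D3(BJ)/def2-SVP, -49.8 kcal/mol is computed as the reaction energy of the trifluoromethyl member, -41.6 kcal/mol as that of the methoxy member; the two differ by 8.2 kcal/mol, with the trifluoromethyl member the lower.

The trifluoromethyl member's reaction energy at B3LYP-D3(BJ)/def2-TZVP amounts to -42.7 kcal/mol, the methoxy member's to -35.6 kcal/mol, so that the trifluoromethyl member lies 7.1 kcal/mol lower.

The methoxy member's reaction energy less the trifluoromethyl member's equals the energy of an exchange on paper, in which the methoxy member's reaction runs forwards and the trifluoromethyl member's backwards.

The trifluoromethyl member's reaction energy shifts by +7.1 kcal/mol between B3LYP-D3(BJ)/def2-SVP and B3LYP-D3(BJ)/def2-TZVP; the methoxy member's shifts by +6.0 kcal/mol; the difference between the two changes by 1.1 kcal/mol, from +8.2 kcal/mol to +7.1 kcal/mol.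

Within the class (533 counted pairs from 315 reactions), signs aside, the median is 7.0 kcal/mol for a reaction energy's shift and 0.5 kcal/mol for a difference's change, and 1.0 kcal/mol bounds the change in eight pairs out of ten; a lower member can be named at B3LYP-D3(BJ)/def2-SVP in 414 pairs: at B3LYP-D3(BJ)/def2-TZVP the same member is lower in 377, the other in none, and the call is too close in 37; that count includes this pair.

Given a further pair from this class, the difference at B3LYP-D3(BJ)/def2-SVP is kept as the estimate at B3LYP-D3(BJ)/def2-TZVP, with 1.0 kcal/mol either way covering eight cases out of ten; in 377 of the 414 ranked pairs the lower member stays the same; the 0.5 kcal/mol of a difference compares with 7.0 kcal/mol for a reaction energy on its own: at least double; agreement between the two settings is counted; the accuracy of either level is a separate matter.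

This pair's own difference changes by 1.1 kcal/mol between the two settings, outside the rule's 1.0 kcal/mol; the trifluoromethyl member stays the lower member, at B3LYP-D3(BJ)/def2-SVP and at B3LYP-D3(BJ)/def2-TZVP.

How often such an estimate holds was counted on some computed cases of the class; for further cases it may hold less often.

The reaction energies are better taken from ωB97M-V/def2-TZVP, which on the same geometries gives -53.2 kcal/mol for the trifluoromethyl member and -46.1 kcal/mol for the methoxy member.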